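As drawn in `C[C:5]#[N+:7][N-:2][C:4](C(F)(F)F)=[CH2:6]>>C[C:5]1=[N:7][N:2]=[C:4](C(F)(F)F)[CH2:6]1`, a methyl group sits on C5 and a trifluoromethyl group sits on C4. C6 carries two hydrogens and no other group, and N7 and N2 carry no substituent beyond their neighbours in the chain. The reactant is an open chain that runs from C5 through N7, N2 and C4 to C6, with a positive formal charge on N7 and a negative formal charge on N2. Its two ends are C5 and C6. These two ends meet in the step drawn: C5-C6 forms, while C5-N7, a triple bond in the reactant, drops to a double bond. In the same step N2-C4 rises to a double bond and C4-C6 drops to a single bond. The product is an uncharged five-membered ring of three carbon atoms and two nitrogen atoms. In it, C5 bears C6 beside its methyl group, and C6 stands between C5 and C4 as the methylene carbon of the ring. A card (the numbers of one class's reactions, counted together) of this reaction's class rests on 36 reactions that we have computed ourselves; each is, as drawn, a 1,5-electrocyclisation of an N-vinyl nitrile imine; all of them start from an N-vinyl nitrile imine with methyl on the nitrile carbon and a group on the vinyl carbon that bears nitrogen. Measured from the minimum at the reactant end of the path, every barrier here is an electronic energy at ωB97M-V/def2-TZVP//B3LYP-D3(BJ)/def2-SVP in the gas phase. The barriers on the card centre on a median of 14.4 kcal/mol and, for eight of ten, stay between 12.4 kcal/mol and 15.4 kcal/mol. For a member left out, the estimate by the others' median lies 0.9 kcal/mol from its calculated barrier on the mean; it comes within two kcal/mol for 86% of the members. The other members' median gives this reaction 14.3 kcal/mol. This reaction's barrier from the calculation itself is 17.1 kcal/mol. That lies over the upper end of the span of the card's middle eight tenths. The estimate missed by 2.8 kcal/mol, too low; that is larger than the card's mean error of 0.9 kcal/mol. At the saddle point, C5-C6 measures 2.40 Å to 2.48 Å in eight of ten of the card's reactions, 2.42 Å by the card's estimate and 2.38 Å in the calculation.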